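In `COC(=O)C[C:5]#[N+:3][S-:4].CS[C:1](C)=[CH2:2]>>COC(=O)C[C:5]1=[N:3][S:4][CH2:2][C@:1]1(C)SC`, C5 of the nitrile sulfide carries a methylene group that links it to a methyl ester, and C1 of the alkene carries a methyl group and a methylsulfanyl group. As drawn, from left to right, this step is a 1,3-dipolar cycloaddition of a nitrile sulfide to an alkene. The nitrile sulfide `COC(=O)C[C:5]#[N+:3][S-:4]` is an open-chain molecule whose reacting part is the three-atom unit C5, N3 and S4. C5 is joined to N3 by a triple bond, N3 carries a formal positive charge, and S4, attached to N3 alone, carries a formal negative charge. The ester group stands one carbon away from C5, and none of its atoms is among the labelled ones. The alkene `[CH2:2]=[C:1](C)SC` has its double bond between C1 and C2. C2 is a methylene end with two hydrogens and no other substituent. C1 bears no hydrogen: its two further bonds go to the methyl carbon and to the sulfur of the methylsulfanyl group. That sulfur is unlabelled and is a different atom from S4. Two bonds form in this step. C5-C1 joins the carbon of the nitrile sulfide to the substituted end of the alkene, and S4-C2 joins the terminal sulfur to the methylene end. C1-C2 drops to a single bond. C5-N3, a triple bond in the nitrile sulfide, is drawn as a double bond in the product. Every atom of both reactants stands in the single product `COC(=O)C[C:5]1=[N:3][S:4][CH2:2][C@:1]1(C)SC`. What is new in it is a five-membered ring of C1, C2, S4, N3 and C5, which carries no formal charge. C1 is now a stereocentre, drawn with one configuration, bearing the methyl and methylsulfanyl groups beside its two ring bonds. Both barriers count from the separated molecules, at B3LYP-D3(BJ)/def2-SVP, with geometries and harmonic frequencies of that level, as ideal gases at 298.15 K and 1 atm each; in this class two molecules meet at the saddle point. From electronic to Gibbs free energy a barrier adds three changes: zero-point energy, thermal enthalpy, and entropy times minus the temperature. 5.3 kcal/mol in electronic energy, 20.0 kcal/mol in free energy: a correction of +14.7 kcal/mol. Two molecules become one unit at the saddle point, so free motion turns into vibration: the entropy term alone comes to +14.2 kcal/mol. Four in five of 491 counted reactions of the class show a correction from +12.2 kcal/mol to +14.8 kcal/mol, median +13.3 kcal/mol; here it lies inside that range. What to try on a further reaction of the class: add 13.3 kcal/mol, allow a margin of 1.5 kcal/mol; at least four cases in five stayed inside that. 5.3 kcal/mol plus 13.3 kcal/mol makes 18.6 kcal/mol; computed: 20.0 kcal/mol; the gap, 1.4 kcal/mol, lies inside the margin.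

How often such an estimate holds was counted on some computed cases of the class; for further cases it may hold less often.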